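`C[N+:9](C)([O-:7])[CH2:8][CH2:4]C(F)(F)C(F)(F)F`

What does swapping one group on C4 do to this elimination? On the board we draw the pentafluoroethyl member, `C[N+:9](C)([O-:7])[CH2:8][CH2:4]C(F)(F)C(F)(F)F>>C[N:9](C)[OH:7].FC(F)(F)C(F)(F)[CH:4]=[CH2:8]`, and beside it the isobutyl member, `CC(C)C[CH2:4][CH2:8][N+:9](C)(C)[O-:7]>>CC(C)C[CH:4]=[CH2:8].C[N:9](C)[OH:7]`. We read the same events in both. O7, bound to N9, takes H4 from C4. H4-O7 forms, H4-C4 breaks and C8-N9 breaks, while C4-C8 rises to a double bond. The group we change stands directly on C4, an atom that loses a bond. C8, the neighbour of C4, holds N9. Everything else in the two reactants is identical.

Three questions are open. How high is the barrier with each group? Which distances differ at the saddle point? Where does each step end?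

Before any energy, we agree on what we count: barriers are counted from the reactant at its lowest located minimum; unless something else is named they are given in electronic energy, in the gas phase, at ωB97M-V/def2-TZVP//B3LYP-D3(BJ)/def2-SVP. The calculation finds that from the isobutyl member to the pentafluoroethyl member the barrier in electronic energy above the reactant at its lowest located minimum at ωB97M-V/def2-TZVP//B3LYP-D3(BJ)/def2-SVP in the gas phase goes down by 9.2 kcal/mol, from 28.8 kcal/mol to 19.6 kcal/mol.

Now we look at each saddle point, with one more convention on the board: by bond order is meant the Wiberg bond order in the IAO basis, at B3LYP-D3(BJ)/def2-SVP. We begin on the changed atom, at the bond that C4 gives up. In the optimised structures, H4-C4 at the transition state of the pentafluoroethyl member, 1.44 Å, is longer than that bond at the transition state of the isobutyl member, 1.36 Å. Next we move one atom along the chain, to the bond that holds N9. The computed geometries have it that C8-N9 at the transition state of the pentafluoroethyl member, 1.84 Å, is shorter than that bond at the transition state of the isobutyl member, 2.07 Å.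

How far have the three bonds come overall? By the computed bond orders, the mean share of their change in bond order that the three forming and breaking bonds have made at the transition state of the isobutyl member, 52%, and that at the transition state of the pentafluoroethyl member, 50%, are about the same. On the position along the path, the transition state is central in both members. How evenly do the bonds change? In the calculation, the synchronicity at the transition state of the isobutyl member, 0.97, is larger than that at the transition state of the pentafluoroethyl member, 0.88. Bond by bond, H4-C4 and H4-O7 are about equally far along at the transition state of the isobutyl member, and at the transition state of the isobutyl member, C8-N9 and H4-C4 are about equally far along. Turning to the other group on C4, at the transition state of the pentafluoroethyl member, H4-C4 and H4-O7 are about equally far along, and at the transition state of the pentafluoroethyl member, H4-C4 is further along than C8-N9. In that same structure, at the transition state of the pentafluoroethyl member, C8-N9 is less advanced than H4-O7.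

Where does each step end, once the molecules have separated? The computed energies of the two sides tell us that the reaction energy in electronic energy between the separate, relaxed molecules of the two sides at ωB97M-V/def2-TZVP//B3LYP-D3(BJ)/def2-SVP in the gas phase for the pentafluoroethyl member, 9.8 kcal/mol, is higher than that for the isobutyl member, 6.4 kcal/mol.

That leaves the bond that H4 makes to O7. In the computed saddle points, H4-O7 at the transition state of the isobutyl member, 1.26 Å, is longer than that bond at the transition state of the pentafluoroethyl member, 1.18 Å. Does the H4-O7 distance at the transition state go along with the barrier here?

In this pair the lower barrier in electronic energy above the reactant at its lowest located minimum at ωB97M-V/def2-TZVP//B3LYP-D3(BJ)/def2-SVP in the gas phase goes with the shorter H4-O7 distance at the transition state.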